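Notes to self on the acetic acid plus amino-enol case, `C[C:8](=O)[OH:1].N/[CH:5]=[CH:3]/O>>C[C:8](=O)[CH:5](N)[CH:3](O)[OH:1]`.

Start with what sits where. In `C[C:8](=O)[OH:1]`, C8 is the carboxyl carbon: it carries a methyl group, a doubly bonded oxygen and the hydroxyl oxygen O1. In `N/[CH:5]=[CH:3]/O`, C5 and C3 are the two ends of a carbon-carbon double bond; C5 bears the amino group and C3 bears a hydroxyl group. In the product `C[C:8](=O)[CH:5](N)[CH:3](O)[OH:1]`, C8 is a ketone carbon attached to C5, and C3 holds two hydroxyl groups, one of them O1.

So the bookkeeping is this. C8-C5 forms. O1-C3 forms. C8-O1 breaks. C3-C5 drops to a single bond. The acid is split into its acetyl part and its hydroxyl part, and the two parts end up on neighbouring carbons. The reacting atoms C8, O1, C3 and C5 close a ring of four atoms at the transition state.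

Questions to carry along the path. Where in the stretch of bond changes does the transition state lie? How high is it? Do the bonds change together, or one after the other?

Conventions, so I can read these notes again in a year: energies are given in electronic energy at B3LYP-D3(BJ)/def2-SVP in the gas phase, unless something else is named, and a barrier is counted from the complex of the two partners. Also, the bond orders are of Wiberg's kind, in the IAO basis.

Now walk from the reactant end. The thing to look at near the top is the four-membered ring: how close C5 has come to C8, how close O1 has come to C3, and what is left of the bond holding O1 to C8. For the top of the profile the calculation finds that at 43% of the stretch of the path in which the bonds change the electronic energy at B3LYP-D3(BJ)/def2-SVP in the gas phase is 48.8 kcal/mol above the complex of the two partners, with C8-C5 at 1.77 Å (bond order 0.63), O1-C3 at 2.06 Å (0.27), C8-O1 at 1.60 Å (0.65).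

That settles where the transition state lies and how high it is. Put as a barrier, the calculation gives a 48.8 kcal/mol barrier in electronic energy above the complex of the two partners at B3LYP-D3(BJ)/def2-SVP in the gas phase. On the same geometry the calculation gives a 48.5 kcal/mol barrier in electronic energy above the complex of the two partners at ωB97M-V/def2-TZVP//B3LYP-D3(BJ)/def2-SVP in the gas phase.

Next, look on the product side of the top. What to check there is the hydroxyl oxygen O1, which sits between its old partner C8 and its new partner C3, and the carbon-carbon link to the acetyl group. According to the calculation, at 76% of the stretch of the path in which the bonds change the electronic energy at B3LYP-D3(BJ)/def2-SVP in the gas phase is 26.4 kcal/mol above the complex of the two partners, with C8-C5 at 1.59 Å (bond order 0.87), O1-C3 at 1.66 Å (0.75), C8-O1 at 1.91 Å (0.25).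

Remaining question: in which order do the bonds change? As for the bonds that form, along the path C8-C5 changes before O1-C3. And for the bond of the acid that is given up, along the path C8-O1 lags behind C8-C5.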